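What can be read off the drawings before any number is asked for? The methyl member is `C=[CH:8][NH:3][C:4](C)(C)[NH2:7]`, the amino member `C=[CH:8][NH:3][C:4](C)(N)[NH2:7]`. In both, C4 is bonded to N3 and to N7, and N3 is bonded to the vinyl carbon C8. Between reactant and products N7-C8 forms, N3-C8 breaks and C4-N7 breaks, and the four reacting atoms make a ring of four at the saddle point. The whole step of the methyl member is `C=[CH:8][NH:3][C:4](C)(C)[NH2:7]>>C[C:4](C)=[NH:3].C=[CH:8][NH2:7]`. The one change sits directly on C4, an atom that gives up a bond: a methyl group in one member, an amino group in the other.

What would one make of that from the structures alone? The forecaster reasoned that C4 takes on positive character as N7 departs. It thought that a methyl group could offer only weak support there, while the lone pair of an amino group should donate directly into C4. It argued that the same donation should weaken the bond from C4 to N7 in the reactant as well. The amino member was therefore expected to have the clearly lower barrier.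

Which convention do the energies obey? Here what follows is electronic energy at B3LYP-D3/TZVP in the gas phase wherever nothing else is named, with each barrier counted from the reactant as the data set optimised it on its own. The energies are the RGD1 data set's own, at B3LYP-D3/TZVP; the set assigned each saddle point to its reaction with a trained classifier and reports no path followed from any of them at a DFT level; bond orders and charges are ours, at B3LYP-D3(BJ)/def2-SVP on the data set's geometries. On the two barriers: the blind forecast that the amino member would have the lower barrier does not hold: the barrier in electronic energy at B3LYP-D3/TZVP in the gas phase (above the reactant as the data set optimised it on its own) for the methyl member, 69.0 kcal/mol, and that for the amino member, 69.0 kcal/mol, are about the same. Set side by side, the barrier in electronic energy at B3LYP-D3/TZVP in the gas phase (above the reactant as the data set optimised it on its own) of the amino member and that of the methyl member lie 0.0 kcal/mol apart, which counts as about the same.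

What does each saddle point look like? A word on terms: by bond order is meant the Wiberg bond order in the IAO basis, by charge the IAO charge, at B3LYP-D3(BJ)/def2-SVP on the data set's geometries. The changed group stands on C4. The charge there comes up at once: the charge on C4 at the transition state of the methyl member, 0.25 e, is more negative than that at the transition state of the amino member, 0.34 e. For the nitrogen that leaves C4, the charge on N7 at the transition state of the methyl member, -0.28 e, is more positive than that at the transition state of the amino member, -0.34 e. For the nitrogen that stays on C4, the charge on N3 at the transition state of the methyl member, -0.57 e, is more negative than that at the transition state of the amino member, -0.53 e.

How far have the bonds come? For C4-N7, the bond at the changed carbon, at the transition state of the methyl member, N7-C8 is further along than C4-N7, and N7-C8 is further along than C4-N7 at the transition state of the amino member. For N3-C8, at the transition state of the methyl member, N7-C8 is further along than N3-C8, and N7-C8 is further along than N3-C8 at the transition state of the amino member. On position, the transition state is central in both members. Beyond that, the two members are about the same in the mean share of their change in bond order that the three forming and breaking bonds have made, the charge on C8 and the synchronicity, all at the transition state.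

What remains is the product side, `CC(C)=N` against `[H]/N=C(/C)N`, each beside `C=CN`. The calculation gives this comparison: the reaction energy in electronic energy at B3LYP-D3/TZVP in the gas phase (between the molecules of the two sides, each as the data set optimised it on its own) for the methyl member, 9.5 kcal/mol, is higher than that for the amino member, 2.7 kcal/mol.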